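Trust nothing that is not drawn, and begin with the drawing. One partner is `N#C[C:6]#[N+:5][N-:2]c1ccccc1`. Its carbon C6 carries a cyano group and is triply bonded to N5, which bears the formal plus charge. N5 is bonded to N2, which bears the formal minus charge and a phenyl ring. The other partner is `COC[C:8]#[N:9]`. Its carbon C8 carries a methoxymethyl group, and the triple bond from C8 runs to N9, which bears nothing else. So a cyano group stands on C6, a phenyl ring stands on N2, and the ether oxygen lies two bonds from C8.

The reaction as drawn is `N#C[C:6]#[N+:5][N-:2]c1ccccc1.COC[C:8]#[N:9]>>COC[c:8]1[n:2](-c2ccccc2)[n:5][c:6](C#N)[n:9]1`. The step drawn here, read from left to right, is a 1,3-dipolar cycloaddition of a nitrile imine to a cyano group. Two bonds form, C6-N9 and N2-C8. The product `COC[c:8]1[n:9][c:6](C#N)[n:5][n:2]1-c1ccccc1` holds a five-membered ring, with the phenyl ring on N2, the cyano group on C6 and the methoxymethyl group on C8. C6-N5 and N9-C8, triple as drawn in the partners, are ring bonds there.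

The drawing stops at the two ends; the path between them belongs to the calculation, and its terms come now. Unless something else is named, an energy here is an electronic energy at B3LYP-D3(BJ)/def2-SVP in the gas phase and a barrier is counted from the complex of the two partners. Bond orders are Wiberg bond orders in the IAO basis.

Follow the path from the reactant end, then, and ask at each place. Where does the transition state lie? The transition state lies at 23% of the stretch of the path in which the bonds change. Take the forming bonds C6-N9 and N2-C8 at that place: how far apart do their atoms stand, and what bond order has each? Once 23% of the stretch of the path in which the bonds change lies behind, the electronic energy at B3LYP-D3(BJ)/def2-SVP in the gas phase has come to 10.5 kcal/mol above the complex of the two partners; C6-N9 measures 2.07 Å (bond order 0.28), N2-C8 measures 2.40 Å (0.16). How high does the saddle point stand? The calculation gives a 10.5 kcal/mol barrier above the complex of the two partners, in electronic energy at B3LYP-D3(BJ)/def2-SVP in the gas phase. Beside it stands a 12.1 kcal/mol barrier above the complex of the two partners, in electronic energy at ωB97M-V/def2-TZVP//B3LYP-D3(BJ)/def2-SVP in the gas phase.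

A sceptic wants one measure over both forming bonds: how far along is this transition state by bond order? The two forming bonds have made 17% of their change in bond order at the transition state, on average: by that measure (under 40% early, over 60% late) it is early; where it lies on the way, in per cent of the stretch, is another measure. Do C6-N9 and N2-C8 change together, or one after the other? Along the path C6-N9 changes before N2-C8. At what place in the stretch does each reach the midpoint of its change? C6-N9 has made half of its change by 40% of the stretch of the path in which the bonds change, and N2-C8 has made half of its change by 65% of that stretch. The path has a single stage.

Further on, what has become of C6-N9 and N2-C8? Once 74% of the stretch of the path in which the bonds change lies behind, the electronic energy at B3LYP-D3(BJ)/def2-SVP in the gas phase has come to 26.7 kcal/mol below the complex of the two partners; C6-N9 measures 1.40 Å (bond order 1.12), N2-C8 measures 1.83 Å (0.78). From the point at 74% of that stretch the energy has 43.7 kcal/mol yet to fall to the minimum at the product end of the path. The step as a whole comes to a -70.4 kcal/mol reaction energy between the minima at the two ends of the path, in electronic energy at B3LYP-D3(BJ)/def2-SVP in the gas phase.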